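The drawn structure is `C[CH:1](C)[C:3]1([N:4]2CCC3(CC2)C(=O)NC[C@H]3c2ccccc2)[CH2:5][CH2:2][CH2:8][CH2:6][CH2:7]1`. Start at the phenyl ring at the far end of the drawing. It sits on the stereocentre of a lactam ring, and the lactam carries its carbonyl group on a spiro carbon shared with a piperidine ring. Across the piperidine lies its nitrogen, N4, and N4 bonds directly to C3. C3 is a quaternary carbon of the ring C3-C5-C2-C8-C6-C7, and it also holds an isopropyl group through the methine carbon C1. The ring atoms C5, C2, C8, C6 and C7 are plain methylene carbons, and C3 alone carries substituents. The motion is a cyclohexane ring moving out of its chair. The spiro system and the isopropyl group ride along on C3 as the ring folds. Behind the coordinates and energies stands OrbMol v2, a neural network potential. The drawing leaves several matters open. Which group on C3 stands axial at the start, and does that make this chair the lower of the ring's chairs? What shape does the ring reach at the end of the step? How deep is the ring's pucker at the top? What energy does the motion cost? The potential aims to copy ωB97M-V in def2-TZVPD. Take the shape at the three points. In the chair, C1 on C3 is axial and N4 on C3 is equatorial. The ring begins as a chair and ends as a boat-like form. The ring's puckering amplitude reads 0.59 Å at the top, against 0.57 Å in the chair and 0.76 Å in the boat-like form. Now the energies. Barriers count from the starting form, in gas-phase electronic energy, except where stated. Leaving the chair takes a climb of 9.8 kcal/mol in electronic energy to the saddle point and meets a barrier of 9.9 kcal/mol in free energy at 298 K, low modes treated after Grimme. The path began from a single starting conformer. Counted from the start, the final form is 5.7 kcal/mol higher in electronic energy, and in free energy at 298 K, end minus start is 5.7 kcal/mol. The step also has a barrier of 4.1 kcal/mol in electronic energy for the way back. The inverted chair lies beyond this step and was not calculated. A chair with an axial group need not be the lower of the ring's two chairs.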